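Two drawings open the account: `C[C:3](O)=[O:9].N=[C:4](N)[NH2:7]>>[H]/N=[C:4](\N)[O:9][C:3](C)(O)[NH2:7]` is the first reaction, and `[H]/[N:14]=[CH:6]/[CH:13]=[N:5]\C.[H]/N=[CH:1]\C>>[H]/N=[C:1](\C)[N:5](C)/[CH:13]=[CH:6]\[NH2:14]` is the second reaction. Each has two molecules on its left side and one on its right, and the heavy atoms that take part carry labels.

The first reaction starts from acetic acid and guanidine. Acetic acid is a carboxylic acid: its carbon C3 bears a methyl group, a hydroxyl group and the doubly bonded oxygen O9. Guanidine has a central carbon, C4, joined to three nitrogens: one imine nitrogen with a single hydrogen and two amino groups, of which the labelled one is N7. The methyl group, the hydroxyl group, the imine nitrogen and the unlabelled amino group stand outside the change; they are attachments that ride along.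

Four bonds change, and all four lie between heavy atoms. C3-N7 forms. O9-C4 forms. C4-N7 breaks. C3-O9 drops to a single bond. Read atom by atom, N7 moves from C4 to C3, and O9 stays on C3 while it gains C4 as a new neighbour. The two molecules swap partners across one closed path: at the saddle point the reacting atoms form a ring of four atoms, namely C3, O9, C4 and N7.

One molecule stands at the end. C3 now has four neighbours: the methyl group, the hydroxyl group, N7 with its two hydrogens, and O9. O9 has become a bridge between C3 and C4. C4 still bears the imine nitrogen and the unlabelled amino group, with O9 in the place that N7 had. New at the end are a carbon with two oxygens and a nitrogen on it, and an oxygen joining two carbons; gone are the carbon-oxygen double bond of the acid and the link that tied N7 to its old carbon. Every hydrogen stays on the atom that bore it at the start. Nine bonds to hydrogen go in, four on the acid and five on guanidine, and the same nine come out.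

All barriers here stand at ωB97M-V/def2-TZVP on geometries from B3LYP-D3(BJ)/def2-SVP in the gas phase; each barrier is counted from the separated molecules. A frequency calculation at B3LYP-D3(BJ)/def2-SVP gives the zero-point and thermal terms; the temperature is 298.15 K. For the first reaction, in kcal/mol: 48.6 in electronic energy, 49.7 with zero-point energy, 48.4 as an enthalpy, 63.5 as a free energy (harmonic, 1 atm), 61.5 as a free energy (low modes after Grimme, 1 M).

The second reaction goes in with a chain of four heavy atoms and a two-carbon imine. The chain runs N14, C6, C13, N5: two carbon-nitrogen double bonds, N14 to C6 and C13 to N5, joined through the single bond between the two carbons. C6 and C13 each bear one hydrogen, N14 bears one hydrogen, and N5 bears a methyl group. The imine partner has its carbon C1 doubly bonded to an unlabelled nitrogen with one hydrogen, and C1 also bears a methyl group and the hydrogen H1.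

Six bonds change here. N14-H1 forms. N5-C1 forms. C1-H1 breaks. N5-C13 drops to a single bond, N14-C6 drops to a single bond, and C13-C6 rises to a double bond. That makes two bonds formed, one broken and three altered in order. The reacting atoms at the saddle point form a ring of six atoms: N14, C6, C13, N5, C1 and H1. Around that ring H1 passes from C1 to N14, C1 attaches to N5 at the other end of the chain, and one double bond now stands in the middle of the chain where two stood at its ends.

One molecule stands at the end here too, an open chain. C1 has exchanged H1 for N5 and keeps its methyl group and its double bond to the unlabelled nitrogen, so it now bears two nitrogens. N5 has three single bonds, to its methyl group, to C13 and to C1. N14 has become an amino group with two hydrogens, the former H1 among them. C13 and C6 each keep their one hydrogen and are now doubly bonded to each other. Eleven bonds to hydrogen go in, six on the chain and five on the imine partner, and eleven come out: ten of them as they were, and one, N14-H1, made in the step.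

The barrier of the second reaction, kind by kind, in kcal/mol: 51.3 (electronic energy), 49.6 (with zero-point energy), 48.8 (enthalpy), 62.3 (free energy, harmonic, 1 atm), 60.5 (free energy, low modes after Grimme, 1 M).

In either drawing every atom on the left reappears on the right, and two uncharged molecules end as one. Moving the standard state from 1 atm to 1 M lowers both free-energy barriers by 1.9 kcal/mol at 298.15 K (RT ln 24.46): in each reaction two molecules become one saddle point. Apart from the standard state, the last step moves the first reaction's barrier by about -0.2 and the second's by about +0.1 kcal/mol: the low modes' treatment after Grimme.

Read once more, the drawings show further likenesses. Each reaction makes a bond from a carbon of one molecule to a nitrogen of the other. Nitrogen sits among the reacting atoms in both, and each product is an open molecule with no ring in it. The drawings also part in several ways. The first reaction closes a ring of four atoms at the saddle point, the second a ring of six. Oxygen takes part in the first reaction, and the second reaction has no oxygen at all. One bond changes order in the first reaction and three in the second. The bond that breaks joins carbon to nitrogen in the first reaction and carbon to hydrogen in the second.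

Put side by side as drawn, in the second reaction a hydrogen is among the atoms whose bonds form or break, in the first reaction none is; both start from two molecules and end as one; the two are paired because their electronic barriers lie within 5.0 kcal/mol, their heavy atoms within three, they share no molecule and are not of one class. In electronic energy the second reaction's barrier is the higher by 2.7 kcal/mol; in free energy (low modes after Grimme, 1 M) the two lie within 1.0 kcal/mol of each other: the gap has closed to within that mark. Zero-point energy changes the first reaction's barrier less the second's by +2.8, the step to enthalpy by -0.5, the step to free energy by +1.6 and the last step by -0.2 kcal/mol: +3.7 kcal/mol in all, from -2.7 kcal/mol in electronic energy to +1.0 kcal/mol in free energy (low modes after Grimme, 1 M); a plus raises the first reaction's barrier against the second's. Of the four steps zero-point energy moves the gap most; among pairs of this kind (a hydrogen at the changing bonds in one reaction alone; both from two molecules to one) drawn as this one is, computed alike, in which one step leads at all, it is that step in 57 of every 100. Zero-point energy shifts the second reaction's barrier by -1.7 and the first reaction's by +1.1 kcal/mol; 2.8 kcal/mol lies between the two steps, and the lower one is the second reaction's.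

In the second reaction C1-H1 is the bond that breaks, and it sits on the carbon that also bears the methyl group of the two-carbon imine. In the calculation, above 2,500 cm-1 the first reaction has nine modes in the two separate molecules and nine at the saddle point, the second eleven and ten; in both the first count equals the number of bonds to hydrogen atoms; C1-H1, the one bond to hydrogen that breaks in the second reaction, stands beside one such mode that is missing at its saddle point; the first reaction has no bond to hydrogen that breaks and keeps every such mode. Taking the stretches of bonds to hydrogen apart from everything else, the modes above 2,500 cm-1 move the first reaction's barrier by -0.9 and the second's by -4.2 kcal/mol: the second reaction's part is the lower by 3.3 kcal/mol; all other modes together move the first's by +2.0 and the second's by +2.5 kcal/mol.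

For our own pair, where the drawing of the second reaction has a hydrogen passing from carbon to nitrogen, the zero-point step is the lower where a hydrogen is among the atoms whose bonds form or break, as in 67 of 100 pairs of this kind; here every pair of the kind is counted, whichever step leads, and only the two zero-point steps are compared. In the second reaction one stretch of a bond to hydrogen, a mode above 2,500 cm-1, is there in the two separate molecules and not at the saddle point: that of the bond that breaks; its zero-point energy comes off the barrier; of the 3.3 kcal/mol that the modes above 2,500 cm-1 put between the two zero-point steps, all other modes together take back 0.5 kcal/mol.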